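You asked how high the barrier of this step is, and which of its numbers deserves the name.

Start with the drawing: `CO[C:9]([O:3][CH2:2][C:6](c1ccc(Cl)cc1)=[CH2:5])=[S:4]>>CO[C:9](=[O:3])[S:4][CH2:5][C:6](c1ccc(Cl)cc1)=[CH2:2]`. C9 carries a methoxy group, O3 and a doubly bonded S4. O3 sits on the methylene carbon C2, and C2 is joined to C6, which bears the chlorophenyl ring and a double bond to the methylene end C5. The new bond S4-C5 forms and O3-C2 breaks. C9-O3 rises to a double bond, S4-C9 drops to a single bond, C2-C6 rises to a double bond and C6-C5 drops to a single bond. At the saddle point the reacting atoms form a ring of six atoms, a chair. As drawn, from left to right, this step is a concerted [3,3] rearrangement of an O-allylic thiono compound to the S-allylic thiolo compound.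

The forecaster reasoned that a weak thiocarbonyl pi bond is traded at C9 for a strong carbonyl one, and it expected a clearly exothermic step. The forecaster judged that the aryl group conjugates with the alkene on both sides and should add little bias. The forecaster pictured a polar cyclic transition state with sulfur attacking C5 as oxygen leaves C2. It thought that the methoxy group and the aryl group should both help. It expected this shift to go readily.

Now we need a convention: what follows is electronic energy at ωB97M-V/def2-TZVP on geometries from B3LYP-D3(BJ)/def2-SVP in the gas phase wherever nothing else is named, with each barrier counted from the reactant at its lowest located minimum. The calculation gives a 31.3 kcal/mol barrier in electronic energy above the reactant at its lowest located minimum at ωB97M-V/def2-TZVP//B3LYP-D3(BJ)/def2-SVP in the gas phase. On the height of this climb, the blind forecast of 25.0 kcal/mol for the barrier in electronic energy above the reactant at its lowest located minimum at ωB97M-V/def2-TZVP//B3LYP-D3(BJ)/def2-SVP in the gas phase came out 6.3 kcal/mol too low.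

Next, take the kinds of energy in turn. Zero-point energy comes in with a 29.4 kcal/mol barrier in electronic energy with zero-point energy above the reactant at its lowest located minimum at ωB97M-V/def2-TZVP//B3LYP-D3(BJ)/def2-SVP in the gas phase. Enthalpy is next, with a 29.3 kcal/mol barrier in enthalpy above the reactant at its lowest located minimum at ωB97M-V/def2-TZVP//B3LYP-D3(BJ)/def2-SVP in the gas phase. Free energy then appears as a 29.6 kcal/mol barrier in free energy (harmonic, 1 atm) above the reactant at its lowest located minimum at ωB97M-V/def2-TZVP//B3LYP-D3(BJ)/def2-SVP in the gas phase.

Grimme's treatment of low modes gives each vibration an entropy between that of a harmonic oscillator and that of a free rotor, the softer the vibration the closer to the rotor, while zero-point energy and enthalpy stay harmonic. With that treatment the saddle point stands at a 29.7 kcal/mol barrier in free energy (low modes after Grimme, 1 atm) above the reactant at its lowest located minimum at ωB97M-V/def2-TZVP//B3LYP-D3(BJ)/def2-SVP in the gas phase. The standard state is the remaining choice, and the two treatments then give a 29.6 kcal/mol barrier in free energy (harmonic, 1 M) above the reactant at its lowest located minimum at ωB97M-V/def2-TZVP//B3LYP-D3(BJ)/def2-SVP in the gas phase and a 29.7 kcal/mol barrier in free energy (low modes after Grimme, 1 M) above the reactant at its lowest located minimum at ωB97M-V/def2-TZVP//B3LYP-D3(BJ)/def2-SVP in the gas phase.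

From where is the climb counted? The minimum at the reactant end of the path is a starting point of its own. Counted from it, the saddle point lies at a 27.5 kcal/mol barrier in electronic energy above the minimum at the reactant end of the path at ωB97M-V/def2-TZVP//B3LYP-D3(BJ)/def2-SVP in the gas phase.

Where does the step lead? The path has a reaction energy of -14.9 kcal/mol in electronic energy between the minima at the two ends of the path at ωB97M-V/def2-TZVP//B3LYP-D3(BJ)/def2-SVP in the gas phase. The same path shows a reaction energy of -12.9 kcal/mol in electronic energy between the minima at the two ends of the path at B3LYP-D3(BJ)/def2-SVP in the gas phase. The two sides have a reaction energy of -16.3 kcal/mol in electronic energy between the separate, relaxed molecules of the two sides at ωB97M-V/def2-TZVP//B3LYP-D3(BJ)/def2-SVP in the gas phase. The blind forecast of -15.0 kcal/mol for the reaction energy in electronic energy between the separate, relaxed molecules of the two sides at ωB97M-V/def2-TZVP//B3LYP-D3(BJ)/def2-SVP in the gas phase came out 1.3 kcal/mol too high, which counts as a hit.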